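`C[C:6](C)=[CH2:2].[H]/N=[C:8](/C)[NH2:9]`

On seeing the structures, the forecaster thought of a single cyclic exchange among four atoms. As drawn, C8-C2 forms, N9-C6 forms and C8-N9 breaks, while C6-C2 drops to a single bond. The reaction is `C[C:6](C)=[CH2:2].[H]/N=[C:8](/C)[NH2:9]>>[H]/N=[C:8](/C)[CH2:2][C:6](C)(C)[NH2:9]`.

The forecaster reasoned that squeezing four centres into a small ring would be costly. It reasoned that the amidine bond from C8 to N9 should carry partial double-bond character and that stretching it would be expensive. The forecaster pictured the amino nitrogen having to reach a carbon that bears two methyl groups, and it thought that this approach would be difficult. The forecaster argued that the two methyl groups might steady positive character developing at C6, and that the imine nitrogen could take up some electron density. In the forecaster's view these helps would only temper the cost, so the barrier was expected to be high. The forecaster expected the bond from C8 to N9 to be stretched but not yet cleaved at the saddle point. It reasoned that the new bond from N9 to C6 should still be long, and that it would be the longer of the two since the tertiary carbon would be reached late. The forecaster judged that breaking and forming would be evenly advanced, and it concluded that the transition state should be central.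

What has to be known first is who is who: partner A is `[H]/N=[C:8](/C)[NH2:9]`, which bears C8 and N9, and partner B is `[CH2:2]=[C:6](C)C`, which bears C2 and C6. The reacting atoms form a ring of four atoms at the saddle point.

How long is the breaking bond there? It starts with C8-N9 measuring 1.39 Å at the reactant end of the path, and the optimised saddle point has C8-N9 measuring 1.56 Å at the transition state. On this distance, the forecast of 2.00 Å for C8-N9 came out 0.44 Å too long.

What of the nitrogen's new contact? The same structure shows N9-C6 measuring 1.94 Å. The forecast of 2.10 Å for N9-C6 came out 0.16 Å too long. The carbon-carbon contact completes the geometry, with C8-C2 measuring 1.86 Å.

Distances alone do not tell how far each bond has come, and a scale is needed: charges are IAO charges and bond orders are Wiberg bond orders in the IAO basis, at B3LYP-D3(BJ)/def2-SVP. On that scale, C8-C2 has made 57% of its change in bond order at the transition state, and N9-C6 has made 46% of its change in bond order. For the breaking bond, C8-N9 has made 28% of its change in bond order. On this scale breaking lags behind forming, against the forecaster's guess that the two would be evenly advanced. The calculation adds that on average the three forming and breaking bonds stand at 44% of their change in bond order. Where on the path does the saddle point then lie? The blind forecast that the transition state would be central holds: this is a central transition state.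

How high is the climb? A convention must be fixed before any energy is quoted: energies are given in electronic energy at ωB97M-V/def2-TZVP//B3LYP-D3(BJ)/def2-SVP in the gas phase, unless something else is named, and a barrier is counted from the complex of the two partners. Does the choice of functional matter? One functional yields a barrier of 64.0 kcal/mol in electronic energy above the complex of the two partners at B3LYP-D3(BJ)/def2-SVP in the gas phase. A second yields a barrier of 67.0 kcal/mol in electronic energy above the complex of the two partners at M06-2X/def2-TZVP//B3LYP-D3(BJ)/def2-SVP in the gas phase. The reference treatment arrives at a barrier of 66.1 kcal/mol in electronic energy above the complex of the two partners at ωB97M-V/def2-TZVP//B3LYP-D3(BJ)/def2-SVP in the gas phase. As to that height, the blind forecast of 56.0 kcal/mol for the barrier in electronic energy above the complex of the two partners at ωB97M-V/def2-TZVP//B3LYP-D3(BJ)/def2-SVP in the gas phase came out 10.1 kcal/mol too low.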